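How does this step rearrange its atoms, and how far does its barrier depend on the kind of calculation behind it?

Take `N[C:8](=O)[CH2:4][CH2:9][O:5]O>>[CH2:9]=[CH2:4].N[C:8](=O)[O:5]O`: C8-O5 forms, C4-C8 breaks and C9-O5 breaks. A carbon-oxygen bond forms, a carbon-carbon bond breaks, a carbon-oxygen bond breaks and a carbon-carbon single bond becomes a double bond: this pattern the step shares with the other members of its class, steps that start from one molecule, all from two public data sets, all recomputed alike. Of a structure only the changing bonds, and which of them have an atom in common, decide on membership; 10 non-hydrogen atoms is the largest member's size.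

The reactant `N[C:8](=O)[CH2:4][CH2:9][O:5]O` is an open chain with a primary amide at one end and a hydroperoxide group at the other. C8 is the amide carbon: it carries the amino nitrogen, a doubly bonded oxygen and C4. C4 and C9 are the two methylene carbons of the chain, each with two hydrogens, and a single bond joins them. C9 carries O5, and O5 is bonded in turn to the terminal oxygen, which bears the hydrogen of the hydroperoxide group. At the saddle point the reacting atoms C8, C4, C9 and O5 form a ring of four atoms. In the product `N[C:8](=O)[O:5]O`, C8-O5 is the new bond, and C8 now bears the amino nitrogen, the doubly bonded oxygen and O5. C9-C4 rises to a double bond, and these two carbons make up ethene, `C=C`.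

Both barriers are electronic energies in the gas phase, counted from the minimum at the reactant end of the path, on geometries from B3LYP-D3(BJ)/def2-SVP. 71.4 kcal/mol at B3LYP-D3(BJ)/def2-SVP, 73.3 kcal/mol at ωB97M-V/def2-TZVP: this step's barrier moves by +1.9 kcal/mol between the two. That move has a median of +3.6 kcal/mol in its class (343 steps computed alike) and runs from +0.9 kcal/mol to +6.6 kcal/mol in eight of ten: this step lies inside that span. Take the barrier at B3LYP-D3(BJ)/def2-SVP of a next step computed alike and add the median of its class; the barrier at ωB97M-V/def2-TZVP should lie within 3.0 kcal/mol of that: of the steps counted, eight of ten or more bear that out. Left as it stands, this step's 71.4 kcal/mol at B3LYP-D3(BJ)/def2-SVP lies 1.9 kcal/mol from its barrier at ωB97M-V/def2-TZVP; the class's median added gives a sum of 75.0 kcal/mol, 1.7 kcal/mol away: within the allowance. This step is one of the 343 steps counted.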